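`COc1ccc([C:2](=[O:5])[Si:4](C)(C)C)cc1`

Si4-O5 forms and Si4-C2 breaks, while C2-O5 drops to a single bond: silicon moves from carbon to oxygen within the one molecule, as in `COc1ccc([C:2](=[O:5])[Si:4](C)(C)C)cc1>>COc1ccc([C:2][O:5][Si:4](C)(C)C)cc1`. Two such reactions are compared here, and they differ in the group on C2: the 4-methoxyphenyl member starts from `COc1ccc([C:2](=[O:5])[Si:4](C)(C)C)cc1`, the 4-(trifluoromethyl)phenyl member from `C[Si:4](C)(C)[C:2](=[O:5])c1ccc(C(F)(F)F)cc1`. That group is attached directly to a reacting atom, the carbon that parts from silicon and keeps its bond to O5. The ring carries its methoxy or trifluoromethyl substituent at the position opposite the bond to C2.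

What does this exchange do to the height of the barrier? Does the bond between silicon and C2 respond at the transition state, and does the new bond to O5? Where does each reaction end?

For the energies that come next, energies are given in electronic energy at ωB97M-V/def2-TZVP//B3LYP-D3(BJ)/def2-SVP in the gas phase, unless something else is named, and a barrier is counted from the reactant at its lowest located minimum. From the 4-methoxyphenyl member to the 4-(trifluoromethyl)phenyl member the barrier in electronic energy above the reactant at its lowest located minimum at ωB97M-V/def2-TZVP//B3LYP-D3(BJ)/def2-SVP in the gas phase goes up by 1.8 kcal/mol, from 27.4 kcal/mol to 29.2 kcal/mol.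

Now to the two transition states, for which bond orders are Wiberg bond orders in the IAO basis and charges are IAO charges, at B3LYP-D3(BJ)/def2-SVP. Along the path, the transition state is central in both members. The exchange was made on C2. The next bond to ask about is therefore the one at that atom, Si4-C2, and Si4-O5 is the one to set beside it. How do these two stand against each other? In the calculation, at the transition state of the 4-methoxyphenyl member, Si4-C2 is less advanced than Si4-O5. Across the pair, the two members are about the same in the mean share of their change in bond order that the two forming and breaking bonds have made, the charge on Si4, the charge on C2 and the synchronicity, all at the transition state. O5 is the atom that receives silicon, and there the optimised structures carry a charge of -0.48 e on O5 at the transition state of the 4-methoxyphenyl member and a charge of -0.46 e on O5 at the transition state of the 4-(trifluoromethyl)phenyl member.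

The step ends at `COc1ccc([C:2][O:5][Si:4](C)(C)C)cc1` and `C[Si:4](C)(C)[O:5][C:2]c1ccc(C(F)(F)F)cc1`, in which C2 is bonded to its ring and to O5 alone, and Si4 sits on O5. How do the two end points compare? The reaction energy in electronic energy between the separate, relaxed molecules of the two sides at ωB97M-V/def2-TZVP//B3LYP-D3(BJ)/def2-SVP in the gas phase for the 4-methoxyphenyl member, 21.1 kcal/mol, and that for the 4-(trifluoromethyl)phenyl member, 21.9 kcal/mol, are about the same.

Set beside the two barriers above, the barrier in electronic energy above the reactant at its lowest located minimum at B3LYP-D3(BJ)/def2-SVP in the gas phase for the 4-(trifluoromethyl)phenyl member, 35.8 kcal/mol, is higher than that for the 4-methoxyphenyl member, 34.1 kcal/mol.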